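The one bond to be made in `CC/[CH:1]=[CH:2]/C(=[OH+])/[CH:3]=[CH:9]/F>>CC[C@@H:1]1[CH+:2]C(O)=[CH:3][C@H:9]1F` is C1-C9, and no bond is drawn as breaking. C1-C2 drops to a single bond, and C3-C9 likewise drops to a single bond. On the left, the carbon between C2 and C3 is doubly bonded to an oxygen that carries a hydrogen and the formal positive charge. On the right, that carbon bears a hydroxyl group, a double bond joins it to C3, and the formal positive charge stands on C2. As drawn, from left to right, this step is a Nazarov cyclisation. The product contains a five-membered ring. C1 carries an ethyl group and C9 carries a fluorine atom, so each end of the new bond bears one substituent and one hydrogen, and each becomes a stereocentre in the product.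

Several questions are open. How long is the new bond at the saddle point, and how far has it come? What remains of the double bonds at its two ends? Do the charges on the joining carbons change? How high is the climb, and where does the step end?

The optimised saddle point has a single imaginary frequency of 412i cm-1. Its geometry places C1-C9 measuring 1.96 Å at the transition state, to be set beside C1-C9 measuring 1.56 Å at the product end of the path. The bond orders are of Wiberg's kind, in the IAO basis and the charges are IAO charges, at B3LYP-D3(BJ)/def2-SVP. The three bonds in question appear as C1-C9 with a bond order of 0.49 at the transition state, C1-C2 with a bond order of 1.33 and C3-C9 with a bond order of 1.30. C1-C9 has covered 52% of the way to its product bond order. This is a central transition state, and the path has a single stage.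

Turning to the joining carbons, the calculation places 0.02 e on C1 at the reactant end of the path and -0.05 e on C1 at the transition state. At the fluorine-bearing carbon it places 0.28 e on C9 at the reactant end of the path and 0.23 e on C9 at the transition state.

That leaves the energies. Energies are given in free energy (harmonic, 1 M) at ωB97M-V/def2-TZVP//B3LYP-D3(BJ)/def2-SVP in the gas phase, unless something else is named, and a barrier is counted from the minimum at the reactant end of the path. In the calculation, the barrier in free energy (harmonic, 1 M) above the minimum at the reactant end of the path in the gas phase, always with the saddle point and the minima on both sides as optimised at B3LYP-D3(BJ)/def2-SVP, comes to 23.1 kcal/mol at B3LYP-D3(BJ)/def2-SVP, 21.4 kcal/mol at M06-2X/6-311+G(d,p), 21.8 kcal/mol at M06-2X/6-31G(d), 22.1 kcal/mol at M06-2X/def2-TZVP and 21.3 kcal/mol at ωB97M-V/def2-TZVP. With a continuum included, going from the gas phase to the SMD (solvation model based on density) continuum model of acetonitrile at B3LYP-D3(BJ)/def2-SVP, in electronic energy, lowers the barrier, counted from the reactant at its lowest located minimum, by 4.8 kcal/mol. For the less detailed comparison in the other medium, going from the gas phase to the SMD (solvation model based on density) continuum model of toluene at B3LYP-D3(BJ)/def2-SVP, in electronic energy, lowers the barrier, counted from the reactant at its lowest located minimum, by 2.7 kcal/mol. The computed step closes with a reaction energy in free energy (harmonic, 1 M) between the minima at the two ends of the path at ωB97M-V/def2-TZVP//B3LYP-D3(BJ)/def2-SVP in the gas phase that comes to 13.6 kcal/mol.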